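`CO/[CH:7]=[CH:1]\[CH:2]=[CH2:4].O=C1OC[CH:9]=[CH:3]1`

What does exchanging the methoxy group on C7 of the diene for an acetoxy group do to the barrier and to the transition state of its ring-forming addition to an unsaturated lactone?

The diene `[CH2:4]=[CH:2]/[CH:1]=[CH:7]\OC` carries a methoxy group on C7, and the diene `[CH2:4]=[CH:2]/[CH:1]=[CH:7]\OC(C)=O` carries an acetoxy group on that same atom. In both groups an oxygen atom is bound directly to C7. Beyond that oxygen, the methoxy member has a methyl group and the acetoxy member has an acetyl group with its own carbonyl. C4, the other terminus of the diene, bears only hydrogens. Both dienes meet the same partner, `O=C1[CH:3]=[CH:9]CO1`, in which C3 stands next to the ring carbonyl carbon and C9 next to the ring methylene group.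

Two bonds form, C4-C9 and C7-C3, and a new six-membered ring closes. C2-C1 rises to a double bond, while C4-C2, C1-C7 and C9-C3 drop to single bonds. The varied group therefore sits on an atom that gains a bond, and C7-C3 is the new bond that starts from its carbon.

Two questions are open. How high is the barrier for each member? And at each transition state, how far has C7-C3 come, measured against C4-C9, and what charge does C7 carry?

Unless something else is named, an energy here is an electronic energy at ωB97M-V/def2-TZVP on geometries from B3LYP-D3(BJ)/def2-SVP in the gas phase, and a barrier is counted from the separated molecules. For the barrier, going from the methoxy member to the acetoxy member raises the barrier in electronic energy above the separated molecules at ωB97M-V/def2-TZVP//B3LYP-D3(BJ)/def2-SVP in the gas phase by 1.7 kcal/mol, from 21.0 kcal/mol to 22.7 kcal/mol.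

Now the transition states, one member at a time. The charges are IAO charges and the bond orders are of Wiberg's kind, in the IAO basis, at B3LYP-D3(BJ)/def2-SVP. Taking the bond at the substituted carbon, at the transition state of the methoxy member, C7-C3 is less advanced than C4-C9, and at the transition state of the acetoxy member, C7-C3 is less advanced than C4-C9. Along the path as a whole, the transition state is early in both members.

C7 itself is the atom that holds the group. The methoxy member shows a charge of 0.12 e on C7 at the transition state of the methoxy member, and the acetoxy member shows a charge of 0.10 e on C7 at the transition state of the acetoxy member. Turning to the two new bonds and the other carbons, the two members are about the same in the share of its change in bond order that C4-C9 has made, the share of its change in bond order that C7-C3 has made, the charge on C4, the charge on C9 and the charge on C3, all at the transition state.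

Where does the step end? The products `CO[C@@H:7]1[CH:1]=[CH:2][CH2:4][C@@H:9]2COC(=O)[C@@H:3]21` and `CC(=O)O[C@@H:7]1[CH:1]=[CH:2][CH2:4][C@@H:9]2COC(=O)[C@@H:3]21` keep the group on C7, now a ring carbon bound to C3 at the ring fusion. For this overall change, the reaction energy in electronic energy between the separate, relaxed molecules of the two sides at ωB97M-V/def2-TZVP//B3LYP-D3(BJ)/def2-SVP in the gas phase for the acetoxy member, -41.7 kcal/mol, is lower than that for the methoxy member, -39.1 kcal/mol.

Set beside the first pair of barriers, the barrier in electronic energy above the separated molecules at B3LYP-D3(BJ)/def2-SVP in the gas phase for the methoxy member, 13.6 kcal/mol, is lower than that for the acetoxy member, 15.1 kcal/mol.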